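The bonds to be made and broken are named by the atom labels of the reaction `COC(=O)[C:8](C#N)=[N+:5]=[N-:9].CC[C:3]#[CH:7]>>CC[C:3]1=[CH:7][N:9]=[N:5][C@:8]1(C#N)C(=O)OC`. The step drawn here, read from left to right, is a 1,3-dipolar cycloaddition of a diazo compound to an alkyne. Two bonds form, C8-C3 and N9-C7, and each joins an atom of the diazo compound to an atom of the alkyne. Three further bonds lie between the reacting atoms and remain in the product. C8-N5 drops to a single bond. C3-C7 drops from a triple to a double bond. N5-N9 is drawn as a double bond on both sides of the arrow. No bond breaks as drawn, and no atom or group leaves: the product holds every atom of both partners.

The diazo compound `COC(=O)[C:8](C#N)=[N+:5]=[N-:9]` carries its diazo unit on C8: C8 is bonded to N5, and N5 to the terminal nitrogen N9. As drawn, N5 bears a formal positive charge and N9 a formal negative charge. Beyond N5, C8 bears a cyano group and a methyl ester group, and it carries no hydrogen. The alkyne `[CH:7]#[C:3]CC` has its triple bond between C3 and C7. C7 is the terminal carbon and bears one hydrogen; C3 is the internal carbon and bears an ethyl group. The labels give the orientation of the addition: the carbon of the diazo unit, C8, joins the ethyl-bearing C3, and the terminal nitrogen N9 joins the hydrogen-bearing C7.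

The product `CC[C:3]1=[CH:7][N:9]=[N:5][C@:8]1(C#N)C(=O)OC` is a neutral five-membered ring that runs from C8 through C3, C7, N9 and N5 back to C8. Its two ring double bonds are C3-C7 and N5-N9. C8 has four different neighbours in the product: N5, C3, the cyano carbon and the ester carbon, and it is drawn as a stereocentre. The ethyl group stays on C3, next to C8 in the ring, and the hydrogen stays on C7, next to N9. At the saddle point the reacting atoms C8, C3, C7, N9 and N5 form a ring of five atoms, with C8-C3 and N9-C7 as the two bonds in the making.

At B3LYP-D3(BJ)/def2-SVP in the gas phase: electronic energies, counted from the complex of the two partners; a bond's progress is the share made of its change in Wiberg bond order between the path's two ends. The barrier comes to 22.7 kcal/mol, the reaction energy to -33.1 kcal/mol. The saddle point has C8-C3 at 2.33 Å (bond order 0.26) and N9-C7 at 2.09 Å (bond order 0.37). There the two forming bonds have come 30% of their way on the mean; in its class, 233 steps computed alike, the median is 27% and eight of ten lie between 23% and 30%: this step lies at the upper edge of that span, within a point of its end. Of these steps the half with a reaction energy of -44.0 kcal/mol or under has its saddle points at a median of 25%, the other half at 28%: in this class the bonds have come less far at the saddle points of the more downhill steps; this step is of the less downhill half. The 87 classes computed alike, cut in three by their median reaction energies: in the most downhill third (-107.9 kcal/mol to -31.5 kcal/mol) the classes' saddle points lie at a median of 27%, in the middle third at 39%, in the third at the uphill end (-9.5 kcal/mol to +39.7 kcal/mol) at 51%; this step's class, at -44.0 kcal/mol, is of the first third; for related steps textbooks know this direction, the more downhill the earlier the saddle point, as the Hammond postulate. A next step of this step's class has 4 points to allow for around the class's median: eight of ten or more of its steps keep within that; less far the more downhill that next step is.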